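Note to self, bonds first: in `CC(=O)c1ccc([C:8](=[O:6])[CH:4]=[C:5]=[O:7])cc1.CO[C:2]#[CH:3]>>CO[c:2]1[c:5](=[O:7])[cH:4][c:8](-c2ccc(C(C)=O)cc2)[o:6][cH:3]1` the new bonds are O6-C3 and C5-C2, and nothing is drawn as breaking outright. Reading the left side, C8 carries the acetyl-bearing benzene ring and O6, C4 links C8 to C5, and C5 holds O7. On the alkyne, C2 carries the methoxy group and C3 carries a hydrogen. Joining O6 to C3 and C5 to C2 closes a six-membered ring running O6, C3, C2, C5, C4, C8. The drawn bonds around that ring have to rearrange too. O6-C8 drops to a single bond. C8-C4 rises to a double bond. C4-C5 drops to a single bond. C3-C2 drops from the triple bond of the alkyne to a double bond. O7 stays on C5 as the ring carbonyl oxygen.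

The step drawn here, read from left to right, is a [4+2] cycloaddition of an alpha-oxoketene with an alkyne to a 4H-pyran-4-one.

The saddle point and the minima on both sides were optimised at B3LYP-D3(BJ)/def2-SVP in the gas phase, and every other level in these notes is a single point on those structures. Three things to pin down for this one saddle point. How high is it at each level? What is the reaction energy at each? And how far does each level stand from the geometry's own?

Unless something else is named, an energy here is an electronic energy at B3LYP-D3(BJ)/def2-SVP in the gas phase, and a barrier is counted from the separated molecules.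

Starting with the height of the saddle point, keeping the structures of the saddle point and of the minima on both sides as B3LYP-D3(BJ)/def2-SVP gave them, the barrier in electronic energy above the separated molecules in the gas phase is 17.1 kcal/mol at B3LYP-D3(BJ)/def2-SVP, 15.2 kcal/mol at B3LYP-D3(BJ)/6-31G(d), 25.7 kcal/mol at M06-2X/6-311+G(d,p), 19.8 kcal/mol at PBE0-D3(BJ)/def2-TZVP, 25.5 kcal/mol at ωB97X-D/6-311+G(d,p) and 22.8 kcal/mol at ωB97X-D/def2-SVP.

Now the product side, the ring `COc1coc(-c2ccc(C(C)=O)cc2)cc1=O` set against the two starting molecules. The step comes with a reaction energy in electronic energy between the separate, relaxed molecules of the two sides at B3LYP-D3(BJ)/def2-SVP in the gas phase that comes to -67.1 kcal/mol. Next to it stands a reaction energy in electronic energy between the separate, relaxed molecules of the two sides at B3LYP-D3(BJ)/6-31G(d)//B3LYP-D3(BJ)/def2-SVP in the gas phase that comes to -68.7 kcal/mol. Then comes a reaction energy in electronic energy between the separate, relaxed molecules of the two sides at M06-2X/6-311+G(d,p)//B3LYP-D3(BJ)/def2-SVP in the gas phase that comes to -59.9 kcal/mol. The list goes on with a reaction energy in electronic energy between the separate, relaxed molecules of the two sides at PBE0-D3(BJ)/def2-TZVP//B3LYP-D3(BJ)/def2-SVP in the gas phase that comes to -68.5 kcal/mol. For the last two entries, the step shows a reaction energy in electronic energy between the separate, relaxed molecules of the two sides at ωB97X-D/6-311+G(d,p)//B3LYP-D3(BJ)/def2-SVP in the gas phase that comes to -60.3 kcal/mol and a reaction energy in electronic energy between the separate, relaxed molecules of the two sides at ωB97X-D/def2-SVP//B3LYP-D3(BJ)/def2-SVP in the gas phase that comes to -67.9 kcal/mol.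

Back to the barrier, with each level set against the geometry's own, in the same order as before. With the functional kept and the basis set swapped, going from B3LYP-D3(BJ)/def2-SVP to B3LYP-D3(BJ)/6-31G(d)//B3LYP-D3(BJ)/def2-SVP, in electronic energy in the gas phase, lowers the barrier, counted from the separated molecules, by 1.9 kcal/mol. Next, with functional and basis set both changed, going from B3LYP-D3(BJ)/def2-SVP to M06-2X/6-311+G(d,p)//B3LYP-D3(BJ)/def2-SVP, in electronic energy in the gas phase, raises the barrier, counted from the separated molecules, by 8.6 kcal/mol. Changing both once again, going from B3LYP-D3(BJ)/def2-SVP to PBE0-D3(BJ)/def2-TZVP//B3LYP-D3(BJ)/def2-SVP, in electronic energy in the gas phase, raises the barrier, counted from the separated molecules, by 2.7 kcal/mol. The last functional in the list has two basis sets to run through. With the one that differs from the geometry's own, going from B3LYP-D3(BJ)/def2-SVP to ωB97X-D/6-311+G(d,p)//B3LYP-D3(BJ)/def2-SVP, in electronic energy in the gas phase, raises the barrier, counted from the separated molecules, by 8.4 kcal/mol. With the one shared with the geometry's own level, going from B3LYP-D3(BJ)/def2-SVP to ωB97X-D/def2-SVP//B3LYP-D3(BJ)/def2-SVP, in electronic energy in the gas phase, raises the barrier, counted from the separated molecules, by 5.7 kcal/mol.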